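Note to self, on one cycloaddition forecast. The forecaster had the two structures, the bonds that change, the level, the medium and the question, and it had no number of the calculation. Everything has to start from the drawing: `COC(=O)[N-:4][N+:6](C)=[CH2:7].Fc1cccc([C:5]#[CH:8])c1>>COC(=O)[N:4]1[N:6](C)[CH2:7][C:5](c2cccc(F)c2)=[CH:8]1`.

The step drawn here, read from left to right, is a 1,3-dipolar cycloaddition of an azomethine imine to an alkyne.

Partner A is `[CH2:7]=[N+:6](C)[N-:4]C(=O)OC`, which bears N4, N6 and C7, and partner B is `[CH:8]#[C:5]c1cccc(F)c1`, which bears C5 and C8.

Reading the structures: N4 has the formal negative charge and the methoxycarbonyl group. N6 has the formal positive charge and a methyl group, and it is double-bonded to the methylene end C7. In partner B, C5 bears the fluorophenyl ring and is triple-bonded to the terminal carbon C8. Two bonds form, C7-C5 and N4-C8, and a five-membered ring closes. C7-N6 drops to a single bond, and the triple bond C5-C8 drops to a double bond inside the new ring.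

The forecaster reasoned that N4 is the nucleophilic end of the dipole, with its charge spread into the carbonyl. It reasoned that the aryl ring would stabilise developing charge at C5, and that this leaves C8 as the more electrophilic alkyne carbon. It pictured C7 as the electrophilic end of the dipole. The forecaster expected N4-C8 to be somewhat shorter and more advanced at the saddle than C7-C5. It judged this ester-stabilised dipole moderately reactive, and it thought the stiff triple bond would make an alkyne somewhat less reactive than an alkene. The forecaster concluded with a figure for the barrier above the complex. It expected the saddle to sit roughly midway between the partners and the closed ring, close to neither end.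

Now the calculation, energies to begin with. The setting, unless another is named: electronic energy, ωB97M-V/def2-TZVP//B3LYP-D3(BJ)/def2-SVP, the gas phase, with a barrier measured from the complex of the two partners.

Reaching the saddle costs each partner something in shape: the electronic distortion energy of partner A at B3LYP-D3(BJ)/def2-SVP in the gas phase, 14.0 kcal/mol, is larger than that of partner B, 9.1 kcal/mol. The 14.0 kcal/mol of electronic energy to distort partner A, the 9.1 kcal/mol of electronic energy to distort partner B and the electronic interaction energy of -17.7 kcal/mol between them add up to the barrier of 5.4 kcal/mol in electronic energy above the separated molecules at B3LYP-D3(BJ)/def2-SVP in the gas phase.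

Next comes a 15.5 kcal/mol barrier in electronic energy above the complex of the two partners at ωB97M-V/def2-TZVP//B3LYP-D3(BJ)/def2-SVP in the gas phase. The blind forecast of 17.0 kcal/mol for the barrier in electronic energy above the complex of the two partners at ωB97M-V/def2-TZVP//B3LYP-D3(BJ)/def2-SVP in the gas phase lies 1.5 kcal/mol over the calculated value and counts as a hit.

The whole path comes to a reaction energy of -56.7 kcal/mol in electronic energy between the minima at the two ends of the path at ωB97M-V/def2-TZVP//B3LYP-D3(BJ)/def2-SVP in the gas phase.

On to the geometry of the saddle. The optimised structure has C7-C5 measuring 2.27 Å at the transition state. The forecast of 2.38 Å for C7-C5 is 0.11 Å longer than the calculated value and counts as a hit. The other contact shows N4-C8 measuring 2.19 Å. The forecast of 2.22 Å for N4-C8 is 0.03 Å longer than the calculated value and counts as a hit. For comparison, the closed ring has C7-C5 measuring 1.52 Å at the product end of the path and N4-C8 measuring 1.39 Å.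

The motion across the saddle is a single mode, and the calculation assigns it a single imaginary frequency of 395i cm-1. C7-C5 makes up 63% of the stretching of the two forming bonds in the imaginary mode, and N4-C8 makes up 37% of the stretching of the two forming bonds in the imaginary mode.

How far have the bonds come at that point? The charges are IAO charges and the bond orders are of Wiberg's kind, in the IAO basis, at B3LYP-D3(BJ)/def2-SVP. The two forming bonds stand at a bond order of 0.29 for C7-C5 at the transition state and a bond order of 0.30 for N4-C8. The bonds drawn double and triple in the partners have a bond order of 1.43 for C7-N6 and a bond order of 2.48 for C5-C8. C7-C5 has made 29% of its change in bond order, and N4-C8 has made 26% of its change in bond order. The two forming bonds have made 28% of their change in bond order on average. The balance between the two forming bonds comes out as a synchronicity of 0.96 at the transition state, and at the transition state, C7-C5 and N4-C8 are about equally far along.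

On where the saddle sits along the path, the blind forecast that the transition state would be central does not hold: this is an early transition state.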